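I start with what is drawn. The diene is `CO[C:3]1=[CH:2]C[CH:7]=[CH:4]1`, a five-membered ring. A methoxy group stands on C3, an inner carbon of the diene. C2 is its neighbour and one end of the diene, through the double bond C2-C3. The other double bond is C4-C7, and C7 is the far end. C2 and C7 are both joined to the ring's methylene carbon. The partner is `CCC[CH:9]=[O:1]`. A propyl group stands on C9, and C9 is double-bonded to O1.

So the diene offers two ends and the carbonyl offers two ends. That gives me the fork. Two bonds form on every path, and the question is which pairing they take. On the meta paths C2-C9 and C7-O1 form, as in `CO[C:3]1=[CH:2]C[CH:7]=[CH:4]1.CCC[CH:9]=[O:1]>>CCC[C@H:9]1[C@H:2]2C[C@H:7]([CH:4]=[C:3]2OC)[O:1]1`. On the para paths C7-C9 and C2-O1 form, as in `CO[C:3]1=[CH:2]C[CH:7]=[CH:4]1.CCC[CH:9]=[O:1]>>CCC[C@H:9]1[C@@H:7]2C[C@@H:2]([C:3](OC)=[CH:4]2)[O:1]1`. Each pairing comes under two names, exo and endo, with the same bonds made. The rest of the change is common to all four. C3-C4 rises to a double bond. C2-C3 and C4-C7 drop to single bonds, and C9-O1 drops to a single bond. The reacting atoms form a ring of six atoms at each transition state.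

What would one expect from these structures alone? The forecaster reasoned that the methoxy group would be a strong donor and that it would push the largest reactive coefficient onto the neighbouring end, C2. It reasoned that C9 would be the electron-poor end of the carbonyl and O1 the electron-rich end. The forecaster expected that C2 bonding to C9 would be the best match, and that O1 at C7 would stay away from the methoxy oxygen. The para paths would put O1 next to the donor carbon, and they should carry clearly higher barriers. The forecaster argued that the propyl chain would give the endo arrangement no attraction, and that it would only run into the diene ring there. Exo should therefore come slightly below endo for each pairing, with the pairing weighing more than that choice.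

Energies are given in electronic energy at ωB97M-V/def2-TZVP//B3LYP-D3(BJ)/def2-SVP in the gas phase and a barrier is counted from the separated molecules, unless something else is named. On the four barriers, the blind forecast that the barriers would rise in the order the exo meta path, the endo meta path, the exo para path and the endo para path does not hold: in rising order of the barrier in electronic energy above the separated molecules at ωB97M-V/def2-TZVP//B3LYP-D3(BJ)/def2-SVP in the gas phase: the endo meta path, 18.3 kcal/mol; the exo meta path, 19.8 kcal/mol; the endo para path, 24.7 kcal/mol; the exo para path, 26.2 kcal/mol.

Now I go into the saddle points, one at a time. The bond orders are of Wiberg's kind, in the IAO basis, at B3LYP-D3(BJ)/def2-SVP. The transition state is central in all four paths.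

I begin with the exo meta path. C2-C9 has covered 56% of the way to its product bond order at the transition state of the exo meta path, and C7-O1 has covered 29% of the way to its product bond order. The two forming bonds have made 42% of their change in bond order on average, and the same structure shows a synchronicity of 0.67 at the transition state of the exo meta path.

Next comes the endo para path, with the other pairing. C7-C9 has covered 56% of the way to its product bond order at the transition state of the endo para path, and C2-O1 has covered 35% of the way to its product bond order. The two forming bonds have made 46% of their change in bond order on average, and the same structure shows a synchronicity of 0.77 at the transition state of the endo para path.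

I go on to the exo para path. C7-C9 has covered 57% of the way to its product bond order at the transition state of the exo para path, and C2-O1 has covered 35% of the way to its product bond order. The two forming bonds have made 46% of their change in bond order on average, and the same structure shows a synchronicity of 0.75 at the transition state of the exo para path.

The endo meta path remains. C2-C9 has covered 54% of the way to its product bond order at the transition state of the endo meta path, and C7-O1 has covered 30% of the way to its product bond order. The two forming bonds have made 42% of their change in bond order on average, and the same structure shows a synchronicity of 0.71 at the transition state of the endo meta path.

Now I set the two forming bonds against each other. At the transition state of the exo meta path, C2-C9 is further along than C7-O1, and at the transition state of the endo meta path, C7-O1 is less advanced than C2-C9. C7-C9 is further along than C2-O1 at the transition state of the endo para path, and C7-C9 is further along than C2-O1 at the transition state of the exo para path.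

Back to the energies. The two meta paths make the same bonds and go by different names. The endo meta path is favoured over the exo meta path, of the paths computed, and the barrier in electronic energy above the separated molecules at ωB97M-V/def2-TZVP//B3LYP-D3(BJ)/def2-SVP in the gas phase of the exo meta path lies 1.5 kcal/mol above that of the endo meta path. I cross the fork next, to the other pairing: the barrier in electronic energy above the separated molecules at ωB97M-V/def2-TZVP//B3LYP-D3(BJ)/def2-SVP in the gas phase of the endo para path lies 6.4 kcal/mol above that of the endo meta path. The whole series spans a range of 7.9 kcal/mol between the lowest and the highest value of the barrier in electronic energy above the separated molecules at ωB97M-V/def2-TZVP//B3LYP-D3(BJ)/def2-SVP in the gas phase in the series.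

Now the reaction energies. In rising order of the reaction energy in electronic energy between the separate, relaxed molecules of the two sides at ωB97M-V/def2-TZVP//B3LYP-D3(BJ)/def2-SVP in the gas phase: the endo meta path, -13.3 kcal/mol, and the exo meta path, -12.5 kcal/mol, about the same; the endo para path, -11.3 kcal/mol, and the exo para path, -11.0 kcal/mol, about the same.

Does the reaction energy go along with the barrier here?

Among the four paths, in every pair that differs in both, the lower barrier in electronic energy above the separated molecules at ωB97M-V/def2-TZVP//B3LYP-D3(BJ)/def2-SVP in the gas phase goes with the lower reaction energy between the separate, relaxed molecules of the two sides; in two further pairs the barrier differs though the reaction energy does not.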